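`C/[CH:7]=[N:9]\[C:2](N)(O)[NH2:6]`

A methyl group and a hydrogen sit on C7, and C2 carries a hydroxyl group and two amino groups, one of them on N6: `C/[CH:7]=[N:9]\[C:2](N)(O)[NH2:6]>>C[C@@H:7](/[N:9]=[C:2](/N)O)[NH2:6]`. The steps of one class all share one pattern of changing bonds between the same elements; in this step a carbon-nitrogen bond forms, a carbon-nitrogen bond breaks, a carbon-nitrogen single bond becomes a double bond and a carbon-nitrogen double bond becomes a single bond; the members are steps that start from one molecule, taken from a public data set and computed anew. Of a structure only the changing bonds, and which of them have an atom in common, decide on membership; 10 non-hydrogen atoms is the largest member's size. The starting molecule is an imine: C7 is double-bonded to N9, and N9 is joined by a single bond to C2, a saturated carbon whose four bonds all go to nitrogen or oxygen. N9 stands between the two carbons that take part, and it bears no hydrogen. The amino nitrogen N6 is the atom that changes places: it sits on C2 in the reactant and on C7 in the product. The new bond N6-C7 forms and C2-N6 breaks, which carries the amino group from one side of N9 to the other. C7-N9 drops to a single bond, and C2-N9 rises to a double bond. At the saddle point N6, C7, N9 and C2 form a ring of four atoms. In the product C7 is a stereocentre, drawn as one configuration, and bears N6 as a new amino group, while C2 now holds its double bond to N9. Barriers from the minimum at the reactant end of the path, in electronic energy, in the gas phase, on geometries optimised at B3LYP-D3(BJ)/def2-SVP. At M06-2X/def2-TZVP this step's barrier is 52.5 kcal/mol, at ωB97M-V/def2-TZVP 51.1 kcal/mol: a move by -1.4 kcal/mol. For that change the class's median is -1.6 kcal/mol over 116 steps computed alike; eight of ten lie between -2.4 kcal/mol and -0.6 kcal/mol; this step lies inside that span. For a next step of this class computed alike, add the class's median to its barrier at M06-2X/def2-TZVP and allow 1.0 kcal/mol either way for the barrier at ωB97M-V/def2-TZVP: the sum lay that near in eight of ten or more of the steps counted. Taken as it is, this step's barrier at M06-2X/def2-TZVP misses the one at ωB97M-V/def2-TZVP by 1.4 kcal/mol; the sum with the median, 50.9 kcal/mol, is 0.2 kcal/mol off, within the allowance. The 116 steps counted include this step.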